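We write the step on the board: `CC[C:8]#[N+:5][N-:9]C.CC[C:3](C)=[CH2:1]>>CC[C:8]1=[N:5][N:9](C)[C@:3](C)(CC)[CH2:1]1`. The forecaster reasoned straight away that the two ends of the alkene were unlike. As drawn, from left to right, this step is a 1,3-dipolar cycloaddition of a nitrile imine to an alkene. Partner A is `CC[C:8]#[N+:5][N-:9]C`, which bears N5, C8 and N9, and partner B is `[CH2:1]=[C:3](C)CC`, which bears C1 and C3.

Let us read the drawing together, slowly, with the chalk in hand. In partner A an ethyl group stands on C8, C8 is joined to N5, N5 is joined to N9, and N9 carries a methyl group. In partner B, C1 is a bare methylene end, and C3 carries a methyl group and an ethyl group. Two bonds form, C8-C1 and N9-C3, and C1-C3 drops to a single bond. The product is a ring of five atoms, with C8 doubly bonded to N5.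

The forecaster argued that the methyl and ethyl groups on C3 would get in the way of the approaching nitrogen. It argued too that the electronic preference favoured the bond from C8 to the bare methylene end. The forecaster expected C8-C1 to be the tighter distance at the transition state, and it pictured N9-C3 as rather long.

The forecaster judged partner A a reactive dipole and partner B a willing partner. It thought the two groups on C3 would slow the reaction somewhat, and it thought the alkyl group on C8 would raise the barrier a little. From these points the forecaster inferred a figure for the barrier above the complex of the two partners. The forecaster reasoned that forming two sigma bonds and a ring would make the step strongly exothermic. It concluded that the transition state should be early, with both bonds still long.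

Now we turn to the calculation, and we start with the saddle point itself and its carbon-carbon contact. The optimised structure has C8-C1 at 2.32 Å at the transition state. The forecast of 2.15 Å for C8-C1 is 0.17 Å shorter than the calculated value. For the nitrogen-carbon contact the same structure has N9-C3 at 2.51 Å. The forecast of 2.55 Å for N9-C3 is 0.04 Å longer than the calculated value and counts as a hit. In the product the two bonds stand at C8-C1 at 1.51 Å at the product end of the path and N9-C3 at 1.49 Å.

Next comes the height of the climb. The level is ωB97M-V/def2-TZVP//B3LYP-D3(BJ)/def2-SVP in the gas phase, the energies are given in electronic energy and a barrier is counted from the complex of the two partners, unless something else is named. We write the methods in a column on the board. With the saddle point and the minima on both sides kept as optimised at B3LYP-D3(BJ)/def2-SVP, the barrier in electronic energy above the complex of the two partners in the gas phase comes to 10.3 kcal/mol at B3LYP-D3(BJ)/def2-SVP, 11.7 kcal/mol at B3LYP/6-31G(d), 9.9 kcal/mol at PBE0-D3(BJ)/def2-SVP, 12.8 kcal/mol at ωB97X-D/def2-SVP and 12.3 kcal/mol at ωB97M-V/def2-TZVP. The blind forecast of 12.0 kcal/mol for the barrier in electronic energy above the complex of the two partners at ωB97M-V/def2-TZVP//B3LYP-D3(BJ)/def2-SVP in the gas phase lies 0.3 kcal/mol under the calculated value and counts as a hit.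

Past the saddle point the path runs on to the product, with a reaction energy that comes to -64.5 kcal/mol between the minima at the two ends of the path, in electronic energy at ωB97M-V/def2-TZVP//B3LYP-D3(BJ)/def2-SVP in the gas phase. What lies between the two ends? The path runs in one stage.

We look now at the frontier orbitals of the two partners. Partner A has the HOMO of partner A at -5.7 eV at B3LYP-D3(BJ)/def2-SVP and the LUMO of partner A at -0.2 eV at B3LYP-D3(BJ)/def2-SVP. Partner B has the HOMO of partner B at -6.7 eV at B3LYP-D3(BJ)/def2-SVP and the LUMO of partner B at 0.5 eV at B3LYP-D3(BJ)/def2-SVP. Crossing from one partner to the other, the gap from the HOMO of partner A to the LUMO of partner B at B3LYP-D3(BJ)/def2-SVP, 6.2 eV, is smaller than the gap from the HOMO of partner B to the LUMO of partner A at B3LYP-D3(BJ)/def2-SVP, 6.5 eV.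

How far have the electrons and the bonds moved at the saddle point? Bond orders are Wiberg bond orders in the IAO basis and charges are IAO charges, at B3LYP-D3(BJ)/def2-SVP. We take the four atoms that carry the new bonds, one at a time. The carbon end of partner A has C8 with a charge of -0.04 e at the reactant end of the path and C8 with a charge of 0.03 e at the transition state. Its nitrogen end has N9 with a charge of -0.30 e at the reactant end of the path and N9 with a charge of -0.25 e at the transition state. On partner B the methylene end has C1 with a charge of -0.34 e at the reactant end of the path and C1 with a charge of -0.33 e at the transition state. The substituted end has C3 with a charge of 0.05 e at the reactant end of the path and C3 with a charge of 0.04 e at the transition state.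

Now the bonds themselves. The forming pair stands at a C8-C1 bond order of 0.24 and an N9-C3 bond order of 0.17. The bonds that the partners bring along carry a C8-N5 bond order of 2.08, a C1-C3 bond order of 1.67 and an N5-N9 bond order of 1.43. C8-C1 has made 24% of its change in bond order, and N9-C3 has made 18% of its change in bond order. On average the two forming bonds stand at 21% of their change in bond order, with a synchronicity of 0.87 at the transition state. The blind forecast that the transition state would be early holds: the saddle point is early.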